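`CC/[CH:2]=[N+:8](/C)[O-:1].C[CH:5]=[CH2:9]>>CC[C@@H:2]1[N:8](C)[O:1][C@@H:5](C)[CH2:9]1`

`CC/[CH:2]=[N+:8](/C)[O-:1].CO[CH:5]=[CH2:9]>>CC[C@H:2]1[N:8](C)[O:1][C@H:5](OC)[CH2:9]1`

One class holds both reactions shown: taken from left to right as drawn, either one is a 1,3-dipolar cycloaddition of a nitrone to an alkene.

The single change: the methyl group on C5 in the methyl member is a methoxy group on C5 in the methoxy member. On the left of each stands the same nitrone, with an ethyl group on C2, a methyl group on N8, a formal positive charge on N8 and a formal negative charge on O1, beside one alkene: propene in the methyl member, methyl vinyl ether in the methoxy member. On the right of each stands one molecule, a saturated ring of five atoms running O1, N8, C2, C9, C5 and back to O1, with the formal charges gone. The right-hand side has two bonds that the left-hand side has not: C2-C9 forms and O1-C5 forms. The left-hand side has two double bonds that the right-hand side has not: C2-N8 drops to a single bond and C9-C5 drops to a single bond. The changed group sits directly on C5, an atom whose bonds change. On the left, C5 is the alkene carbon that carries it; on the right, C5 is the ring carbon bonded to O1 and C9, and in the methoxy member it holds two oxygens, O1 and the oxygen of the methoxy group.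

Which member has the lower, that is the more negative, reaction energy is said only for differences above 1.0 kcal/mol; structures are not part of the comparison: reactants and products are the gas-phase ones in both media; right-hand side less left-hand side, taken between the separate, relaxed molecules of the two sides: that is either member's reaction energy; neither the kind of energy nor the level changes: each number is an electronic reaction energy at B3LYP-D3(BJ)/def2-SVP.

For the reaction energy in the gas phase the calculation returns -30.6 kcal/mol for the methyl member and -33.4 kcal/mol for the methoxy member; the difference comes to 2.8 kcal/mol, and the lower value belongs to the methoxy member.

The reaction energies in a conductor-like polarizable continuum model of acetonitrile are -26.6 kcal/mol (the methyl member) and -29.1 kcal/mol (the methoxy member): a difference of 2.5 kcal/mol, and the methoxy member lies lower.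

The difference, the methoxy member's reaction energy less the methyl member's, is what a formal exchange would cost or give: the methoxy member's reaction forwards together with the methyl member's backwards.

Putting the conductor-like model of acetonitrile in place of the gas phase shifts the methyl member's reaction energy by +4.0 kcal/mol and the methoxy member's by +4.3 kcal/mol; the difference was -2.8 kcal/mol and becomes -2.5 kcal/mol: a change of 0.3 kcal/mol.

In this class, where 542 pairs of 654 reactions are counted, signs aside, the median is 4.0 kcal/mol for a reaction energy's shift and 0.7 kcal/mol for a difference's change, and 1.4 kcal/mol bounds the change in eight pairs out of ten; for the 389 pairs that can be ranked in the gas phase, the ranking in the conductor-like model of acetonitrile is the same in 333, reversed in none and too close to call in 56; this pair is one of the pairs counted for the class.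

Given a further pair from this class, estimate the difference in the conductor-like model of acetonitrile by the one in the gas phase; eight times out of ten the two lie within 1.4 kcal/mol; of the 389 ranked pairs the ranking survives in 333; for a single reaction energy the median shift is 4.0 kcal/mol: at least twice a difference's 0.7 kcal/mol; agreement between the two settings is counted; the accuracy of the continuum model is a separate matter.

The rule, applied to this pair, misses by 0.3 kcal/mol, within the 1.4 kcal/mol allowed; in the gas phase as in the conductor-like model of acetonitrile, the lower reaction energy belongs to the methoxy member.

How often such an estimate holds was counted on some computed cases of the class; for further cases it may hold less often.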